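Question: for the step `Cc1ccc([C:3]2=[CH:6][CH:8]=[CH:4][C@@H:2]2[SiH3:5])cc1>>Cc1ccc([C:3]2=[CH:2][C@@H:4]([SiH3:5])[CH:8]=[CH:6]2)cc1`, how high is the barrier and what does the transition state look like?

The forecaster thought of the silyl group as one of the most mobile groups that can migrate around such a ring.

Now the structures as drawn. Five carbons make up the ring of the reactant, joined in the sequence C2, C3, C6, C8, C4 and back to C2. C2 carries the silyl group and one hydrogen, C3 carries the tolyl group and no hydrogen, and C4, C6 and C8 carry one hydrogen each. The double bonds of the reactant are C6-C3 and C4-C8. In the product the silicon stands on C4, the other ring neighbour of C2, and the double bonds are C2-C3 and C8-C6. So Si5-C4 forms and Si5-C2 breaks. C2-C3 and C8-C6 rise to double bonds, while C4-C8 and C6-C3 drop to single bonds. The tolyl ring, its methyl group and the three hydrogens on silicon stand on no list of changing bonds.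

As drawn, from left to right, this step is a [1,5]-sigmatropic shift of a silyl group around a cyclopentadiene ring.

The forecaster reasoned that silicon is large and polarizable and keeps its bonding electrons loosely. It reasoned that such an atom could bridge two carbons through a diffuse three-centre interaction. The forecaster pictured silicon poised over the edge between C2 and C4 with bonding kept to both carbons. The ring should flatten toward a delocalized arrangement at that point. The forecaster assumed that the tolyl group would donate electron density into the ring. That donation should bring the barrier down. The forecaster concluded that the mobility of silicon and the donation from the tolyl group would both ease the migration. The forecaster argued that the intrinsic symmetry of the shift would keep the transition state central. Si5-C2 and Si5-C4 should both be stretched at the transition state.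

Now the energy of the step. Energies are given in free energy (harmonic, 1 atm) at ωB97M-V/def2-TZVP//B3LYP-D3(BJ)/def2-SVP in the gas phase, unless something else is named, and a barrier is counted from the minimum at the reactant end of the path.

How high is the climb? For this shift the calculation finds a barrier in free energy (harmonic, 1 atm) above the minimum at the reactant end of the path at ωB97M-V/def2-TZVP//B3LYP-D3(BJ)/def2-SVP in the gas phase that comes to 12.1 kcal/mol. The blind forecast of 15.5 kcal/mol for the barrier in free energy (harmonic, 1 atm) above the minimum at the reactant end of the path at ωB97M-V/def2-TZVP//B3LYP-D3(BJ)/def2-SVP in the gas phase came out 3.4 kcal/mol too high.

Between the two ends of the path stands a 0.3 kcal/mol reaction energy in free energy (harmonic, 1 atm) between the minima at the two ends of the path at ωB97M-V/def2-TZVP//B3LYP-D3(BJ)/def2-SVP in the gas phase. The path runs in one stage.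

How far does each silicon contact stretch? The optimised reactant has Si5-C2 measuring 1.92 Å at the reactant end of the path. The transition state has Si5-C2 measuring 2.15 Å at the transition state. The forecast of 2.20 Å for Si5-C2 came out 0.05 Å too long, which counts as a hit.

At the other end of the path the calculation has Si5-C4 measuring 1.92 Å at the product end of the path. Back at the transition state, the optimised structure has Si5-C4 measuring 2.14 Å at the transition state. The forecast of 2.26 Å for Si5-C4 came out 0.12 Å too long, which counts as a hit. Si5-C4 at the transition state, 2.14 Å, and Si5-C2, 2.15 Å, are about the same.

The bonds themselves come next. By bond order is meant the Wiberg bond order in the IAO basis, by charge the IAO charge, at B3LYP-D3(BJ)/def2-SVP.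

The two contacts to silicon carry a bond order of 0.45 for Si5-C4 at the transition state and a bond order of 0.42 for Si5-C2. Along the ring carbons stand a bond order of 1.31 for C2-C3 and a bond order of 1.47 for C8-C6. Next come a bond order of 1.32 for C4-C8 and a bond order of 1.37 for C6-C3.

How far have the two silicon contacts come at the transition state? Si5-C4 stands at 52% of its change in bond order, and Si5-C2 stands at 51% of its change in bond order. On average the two forming and breaking bonds stand at 52% of their change in bond order. The blind forecast that the transition state would be central holds: this is a central transition state.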